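`CC[N:4]=[N+:3]=[N-:8].COC(=O)CC[C:2]#[CH:9]>>CC[n:4]1[n:3][n:8][cH:9][c:2]1CCC(=O)OC`

`CC[N:4]=[N+:3]=[N-:8].C1COC(C[C:2]#[CH:9])O1>>CC[n:4]1[n:3][n:8][cH:9][c:2]1CC1OCCO1`

Read from left to right, both reactions drawn here are of one class: each is a 1,3-dipolar cycloaddition of an azide to an alkyne.

The (methoxycarbonyl)methyl member and the 1,3-dioxolan-2-yl member share one azide and one kind of alkyne end. The azide is ethyl azide, a chain of three nitrogens in which N4 carries the ethyl group, N3 stands in the centre and N8 is the terminal atom. The partner in each member is a terminal alkyne: C9 bears the hydrogen, and C2 bears the side chain. In both reactions two bonds form, N4-C2 and N8-C9, and no bond is drawn as breaking outright; the atoms of the azide chain and of the triple bond remain joined in the new ring. The one change lies in the group at the end of the side chain. In the (methoxycarbonyl)methyl member, the methylene carbon on C2 carries a second methylene bonded to a methyl ester. In the 1,3-dioxolan-2-yl member, the methylene carbon on C2 carries a saturated ring of five atoms, two of them oxygens, attached through the carbon between those oxygens. In each member the changed group stands one carbon removed from C2, on no atom that gains a bond but on an atom next to one. Each product is a triazole, a five-membered ring of N4, N3, N8, C9 and C2, with the ethyl group on N4, the side chain on C2 and a hydrogen on C9.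

The level B3LYP-D3(BJ)/def2-SVP and the gas phase hold for every barrier here; which barrier is the lower is said only for gaps over 1.0 kcal/mol; either member's barrier starts from the separated molecules; each structure is optimised at B3LYP-D3(BJ)/def2-SVP, and the harmonic frequencies are computed on it at the same level; the free energies are for 298.15 K, each molecule taken as an ideal gas at 1 atm; at the saddle point the two molecules move as one: of two molecules' translation and rotation only one molecule's is left, and the free energy counts that loss where the electronic energy does not. In electronic energy one finds a barrier of 12.6 kcal/mol for the (methoxycarbonyl)methyl member and of 11.5 kcal/mol for the 1,3-dioxolan-2-yl member; the 1,3-dioxolan-2-yl member's is the lower by 1.1 kcal/mol. The (methoxycarbonyl)methyl member comes to a barrier of 26.2 kcal/mol in free energy, the 1,3-dioxolan-2-yl member to one of 25.2 kcal/mol; the gap, 1.0 kcal/mol, is too close to call. Between electronic energy and free energy the two barriers move by +13.6 kcal/mol (the (methoxycarbonyl)methyl member) and +13.7 kcal/mol (the 1,3-dioxolan-2-yl member); the gap between the two, counted as the 1,3-dioxolan-2-yl member's barrier less the (methoxycarbonyl)methyl member's, changes from -1.1 kcal/mol to -1.0 kcal/mol, by 0.1 kcal/mol. Taking the counted pairs of the class together, 420 pairs of 327 reactions, 12.5 kcal/mol is the median size of a barrier's move and 0.5 kcal/mol that of a gap's; eight of ten gaps move by 1.0 kcal/mol or less; counted over the 226 pairs whose gap is called in electronic energy: the same order in free energy in 165, the other order in 3, too close to call in 58; the count holds this pair too. Turning to a further pair of the class, the gap in free energy is estimated as the gap in electronic energy, plus or minus 1.0 kcal/mol in eight cases of ten; a single barrier is another matter: its median move, 12.5 kcal/mol, is at least twice the gap's, 0.5 kcal/mol; what is counted is how the change of the kind of energy carries through a pair, not the error of the harmonic treatment. This pair's gap moves by 0.1 kcal/mol, within the 1.0 kcal/mol that eight of ten keep; the pair's order, called in electronic energy, comes too close to call in free energy.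

How often such an estimate holds was counted on some computed cases of the class; for further cases it may hold less often.

On the same geometries the more reliable ωB97M-V/def2-TZVP gives electronic barriers of 19.2 kcal/mol for the (methoxycarbonyl)methyl member and 18.5 kcal/mol for the 1,3-dioxolan-2-yl member.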